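How far along its path does the saddle point of this step lie, how does that position go with the reaction energy, and does this step stand with its class?

At the reactant end of the path, before any bond has started to change, the reaction as drawn is `O=[c:7]1[o:1][c:6](-c2ccccc2)[n:8][n:2]1-c1ccc(F)cc1>>O=[C:7]=[O:1].Fc1ccc([N-:2][N+:8]#[C:6]c2ccccc2)cc1`. As drawn, from left to right, this step is a loss of carbon dioxide from a 1,3,4-oxadiazol-2(3H)-one to a nitrile imine.

The reactant is `O=[c:7]1[o:1][c:6](-c2ccccc2)[n:8][n:2]1-c1ccc(F)cc1`, one molecule with a five-membered ring at its centre. Going round that ring, the atoms are C7, O1, C6, N8 and N2, and N2 closes back onto C7. C7 is a carbonyl carbon: it carries a carbonyl oxygen outside the ring and is bonded to O1 and N2 inside it. O1 is the ring oxygen, and it links C7 to C6. C6 bears a phenyl group and is doubly bonded to N8. N8 carries no group at all and is singly bonded to N2. N2 bears a fluorophenyl group, with the fluorine para to the nitrogen. Neither a hydrogen nor an alkyl group sits on any of the five ring atoms.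

Two ring bonds must go. C6-O1 breaks, and N2-C7 breaks. These two bonds share no atom, so the ring comes apart into a two-atom fragment, C7 and O1, and a three-atom fragment, C6, N8 and N2. No new bond forms between atoms that were apart in the reactant. Two of the remaining ring bonds change instead: C7-O1 rises to a double bond, and C6-N8 rises to a triple bond. The nitrogen-nitrogen bond is drawn single on both sides.

The two-atom fragment, with the carbonyl oxygen still on C7, is `O=C=O`. The three-atom fragment is `Fc1ccc([N-:2][N+:8]#[C:6]c2ccccc2)cc1`, an open chain with an aryl group at each end: the phenyl group on C6 and the fluorophenyl group on N2. As drawn, N2 bears a formal negative charge and N8 a formal positive charge. Both aryl groups stay on this chain.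

Counted from the minimum at the reactant end of the path, the energies are electronic, at B3LYP-D3(BJ)/def2-SVP in the gas phase; how far a bond has come is measured by the share made of its change in Wiberg bond order from end to end of the path. The barrier comes to 53.6 kcal/mol, the reaction energy to +36.9 kcal/mol. The saddle point in numbers: C6-O1 2.31 Å (bond order 0.15) and N2-C7 1.77 Å (bond order 0.53). At the saddle point the two breaking bonds have come 70% of their way on the mean; its class, 44 steps computed alike, has a median of 70%, with eight of ten from 68% to 70%: this step lies at the upper edge of that span, within a point of its end. Cut in two at their median reaction energy, +37.1 kcal/mol, these steps stand so: the less uphill half has its saddle points at a median of 70%, the other half at 70%: within a point of each other: in this class the two halves do not part; this step is of the less uphill half. Three classes, computed alike and ordered by their median reaction energies, each with that median and, behind it, the median of how far the bonds have come at its saddle points: a 1,3-dipolar cycloaddition of a sulfine (a thiocarbonyl oxide) to an alkene, 449 steps: -32.0 kcal/mol, 37%; a 4 pi electrocyclic ring closure of a pentadienyl cation, 55 steps: -19.9 kcal/mol, 29%; this step's class, 44 steps: +37.1 kcal/mol, 70%. Over the steps of this step's class the bond in C6-O1's place is the further along at the saddle point in 98 of every 100, the one in N2-C7's place in 0; in 2 the two are level or no call can be made; in this step C6-O1 is the further along. On a next step of this step's class allow for 2 points to either side of the class's median: eight of ten or more of its steps lie within that. At the more reliable ωB97M-V/def2-TZVP the median reaction energy for the 1,3-dipolar cycloaddition of a sulfine to an alkene would be about -28 kcal/mol in place of -32.0 kcal/mol.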